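Start with what the forecaster could see. It had the drawn structures, the list of bonds that change, the level and the medium. It had no number from any calculation: no energy, no length, no geometry of a transition state. This is the reaction it was handed: `C[SiH:4](C)[C@@H:5]1[CH:1]=[CH:6][CH:2]=[C:9]1CC#N>>C[SiH:4](C)[C@:9]1(CC#N)[CH:5]=[CH:1][CH:6]=[CH:2]1`.

What can you read off that drawing? The ring has five carbons. In the reactant, C5 carries a hydrogen and the dimethylsilyl group, and its neighbour C9 carries the cyanomethyl group. The double bonds of the ring lie at C1-C6 and C2-C9. In the product, C9 carries both groups. Follow the labels and you find that Si4-C9 forms and Si4-C5 breaks. C5-C1 and C2-C6 each rise to a double bond, while C9-C2 and C6-C1 each drop to a single bond.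

The step drawn here, read from left to right, is a [1,5]-sigmatropic shift of a silyl group around a cyclopentadiene ring.

How hard should that be? The forecaster reasoned that silicon was a good migrating group, since its large, diffuse valence orbitals could bridge two carbons at once. It thought that the long silicon-carbon bonds and the low-lying empty orbitals on silicon would stabilise such a bridged structure. The forecaster argued that the substituents worked against the step, since C9 would end up as a quaternary carbon carrying two groups. It assumed that the cyano group would pull a little density from C9, and that this would slightly disfavour silicon bonding there. The forecaster concluded that the change at C9 should add a little to the barrier.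

And the shape of the path at its top? The forecaster pictured a bridged transition state with silicon roughly equidistant from C5 and C9. It expected the distance to C9 to be very slightly the shorter of the two. The forecaster judged that the transition state would be essentially central in character.

Now leave the forecast and open the calculation. It locates a saddle with a single imaginary frequency of 306i cm-1. The path runs in one stage.

Where does silicon stand on its way across? You begin with Si4-C5 at 1.93 Å at the reactant end of the path. Next comes Si4-C5 at 2.21 Å at the transition state, and the forecast of 2.32 Å for Si4-C5 is 0.11 Å longer than the calculated value and counts as a hit. Turn to the forming bond, where the optimised structure has Si4-C9 at 2.21 Å. The forecast of 2.28 Å for Si4-C9 is 0.07 Å longer than the calculated value and counts as a hit. Then comes Si4-C9 at 1.96 Å at the product end of the path.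

Lengths are one measure, and electrons give you another. For what follows, bond orders are Wiberg bond orders in the IAO basis and charges are IAO charges, at B3LYP-D3(BJ)/def2-SVP. How far have the two silicon bonds come? The structure carries an Si4-C5 bond order of 0.38 at the transition state beside an Si4-C9 bond order of 0.39. The ring answers with a C5-C1 bond order of 1.36 and a C2-C6 bond order of 1.45. Two of its other bonds show a C9-C2 bond order of 1.32 and a C6-C1 bond order of 1.43.

Put those on a scale. Si4-C5 stands at 53% of its change in bond order, and Si4-C9 stands at 50% of its change in bond order. On average the two forming and breaking bonds stand at 52% of their change in bond order, with a synchronicity of 0.97 at the transition state. The motion at the top of the path tells you something too: of the stretching of the two forming and breaking bonds in the imaginary mode, Si4-C5 makes up 54%.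

What kind of transition state does that make it? The blind forecast that the transition state would be central holds: this is a central transition state. Si4-C5 and Si4-C9 are about equally far along at the transition state, and along the path Si4-C5 and Si4-C9 change together.

That leaves the energy. The level is ωB97M-V/def2-TZVP//B3LYP-D3(BJ)/def2-SVP in the gas phase and the energies are given in electronic energy with zero-point energy, unless something else is named; a barrier is counted from the reactant at its lowest located minimum. Set the two sides of the step against each other and you get a reaction energy of 2.5 kcal/mol in electronic energy with zero-point energy between the separate, relaxed molecules of the two sides at ωB97M-V/def2-TZVP//B3LYP-D3(BJ)/def2-SVP in the gas phase. How high is the climb between them? The calculation gives a barrier in electronic energy with zero-point energy above the reactant at its lowest located minimum at ωB97M-V/def2-TZVP//B3LYP-D3(BJ)/def2-SVP in the gas phase that comes to 12.8 kcal/mol. The blind forecast of 17.0 kcal/mol for the barrier in electronic energy with zero-point energy above the reactant at its lowest located minimum at ωB97M-V/def2-TZVP//B3LYP-D3(BJ)/def2-SVP in the gas phase lies 4.2 kcal/mol over the calculated value.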